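`CC(C)(C)[N+:6](=[CH2:7])[O-:2].Br[C:9]#[CH:1]>>CC(C)(C)[N:6]1[CH2:7][C:9](Br)=[CH:1][O:2]1`

`CC(C)(C)[N+:6](=[CH2:7])[O-:2].C[C:9]#[CH:1]>>CC(C)(C)[N:6]1[CH2:7][C:9](C)=[CH:1][O:2]1`

The pair shown is made of two reactions of a single class: each time, from left to right as drawn, a 1,3-dipolar cycloaddition of a nitrone to an alkyne.

Notes to self on this pair. Same in both reactions: the left-hand side holds one nitrone, with a tert-butyl group on N6, a methylene end C7 double-bonded to N6, a positive charge on N6 and a negative charge on O2. Its partner is a terminal alkyne, C9 triple-bonded to C1, with a hydrogen on C1. The right-hand side of each reaction is a single molecule, a five-membered ring of N6, C7, C9, C1 and O2, and neither N6 nor O2 carries a formal charge there. For both members, C7-C9 forms and O2-C1 forms: two new single bonds that close the ring. C7-N6 drops to a single bond. C9-C1 is triple on the left and double on the right. The one group that changes from member to member is the group on C9: a bromine atom in the bromo member, a methyl group in the methyl member. On each side it sits directly on C9, an atom whose bonds change: an alkyne carbon on the left, a ring carbon on the right.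

Both reaction energies are defined alike: the difference between the separate, relaxed molecules of the two sides, with the left-hand side subtracted; the same structures, optimised at B3LYP-D3(BJ)/def2-SVP, are used for both kinds of energy, and the harmonic frequencies come from that level; a difference of 1.0 kcal/mol or less is too close to call; above that, the lower reaction energy is the more negative or less positive one; the level B3LYP-D3(BJ)/def2-SVP and the gas phase are common to the four reaction energies; in the free energies the temperature is 298.15 K and each molecule is an ideal gas at 1 atm; a product that is one molecule has less free motion than the two reactants had, and only the free energy counts that loss of entropy.

The reaction energies in electronic energy are -53.7 kcal/mol (the bromo member) and -47.1 kcal/mol (the methyl member), so that the bromo member lies 6.6 kcal/mol lower.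

In free energy the reaction energy of the bromo member is -38.8 kcal/mol and that of the methyl member -31.6 kcal/mol, so that the bromo member lies 7.2 kcal/mol lower.

Run the methyl member's reaction forwards and the bromo member's backwards, on paper: the energy of that exchange is the methyl member's reaction energy less the bromo member's.

From electronic energy to free energy, +14.9 kcal/mol is the shift of the bromo member's reaction energy and +15.5 kcal/mol that of the methyl member's; the difference between the two changes by 0.6 kcal/mol, from +6.6 kcal/mol to +7.2 kcal/mol.

For this class the count runs over 480 pairs, which draw on 459 reactions: the median shift of a reaction energy is 16.8 kcal/mol in size, the median change of a difference 0.5 kcal/mol; eight in ten differences change by 1.1 kcal/mol or less; ranking is possible in electronic energy for 313 pairs: in free energy the ranking comes out the same in 283, opposite in none, too close to call in 30; this pair is one of the pairs counted for the class.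

For a pair of the class that was not counted, the difference in electronic energy is kept as the estimate in free energy, with 1.1 kcal/mol either way covering eight cases out of ten; of the 313 ranked pairs the ranking survives in 283; one reaction energy alone shifts by 16.8 kcal/mol in the median, at least double the 0.5 kcal/mol of a difference; agreement between the two settings is counted; the accuracy of the harmonic treatment is a separate matter.

In this pair the difference changes by 0.6 kcal/mol, within the rule's 1.1 kcal/mol; the bromo member stays the lower member, in electronic energy and in free energy.

How often such an estimate holds was counted on some computed cases of the class; for further cases it may hold less often.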